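Start with the groups that flank the turning bond in `c1(ccc(cc1)Cl)/N=N/c1c(n[n:6]2c1nc([cH:1][c:4]2-[c:5]1[c:7](nn([c:2]1Cl)-c1ccccc1)[CH3:8])-c1ccc(c(Br)c1O)C)N`, case A. Next to the axis of case A, C2 bears a chlorine, C7 bears a methyl group, C1 bears a hydrogen and N6 belongs to a fused ring. Now set beside it `N(CCC)(Cc1n2c[c:13]([Cl:17])[n:10](-[c:14]3[cH:15]cc(OC)c[c:11]3[CH3:18])[c:9]2[n:12]c1C(F)(F)F)CC1CC1`, case B. Around N10-C14 of case B, C13 bears a chlorine, C9 belongs to a fused ring, C15 bears a hydrogen and C11 bears a methyl group.

The two share a pattern: each axis joins a five-membered aromatic ring to a six-membered one, and the same four kinds of neighbour stand around it. They part at the axis itself. In case A it runs carbon to carbon, from a pyrazole ring to the six-membered half of a fused pair, with both the chlorine and the methyl group on the pyrazole ring. In case B it runs from a ring nitrogen of a fused pair of five-membered rings to a benzene carbon, with the chlorine on the five-membered ring and the methyl group on the benzene ring, which also carries a methoxy group opposite the axis.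

The step, each time, is a rotation around the bond that joins two aromatic rings, through the plane. Every figure you meet below has one origin. OrbMol v2 (a neural network potential) produced the energies and coordinates.

Follow case A first. What does the turn bring together? Going through the plane brings C7 of case A past C1 and C2 past N6. How far must the rings swing? At the transition state the angle between the two ring planes of case A comes to 2°; it is about 55° in the form it leaves and about 55° in the form it reaches. Here H8 sits on the methyl group and H1 on C1. Where C7 of case A passes C1, H8···H1 closes to 1.97 Å at the transition state. Fix your reference before you read any energy. Barriers count from the starting minimum, as gas-phase electronic energy. The passage costs you a barrier of 11.1 kcal/mol for case A. A single starting conformer stands behind each barrier. How do the two ends compare? End minus start of case A is 0.4 kcal/mol, too little to call one the lower.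

Now turn to case B. What stands face to face? At the saddle point C9 of case B faces C15 and C13 faces C11. How far does this one swing? The twist of one ring against the other of case B reads 2° at the saddle, against about 70° in the form it leaves and about 80° in the form it reaches. The torsion angle C9-N10-C14-C11 of case B is 179° at the saddle. Here N12 is the ring nitrogen bonded to C9, and H15 sits on C15. At the saddle point, where C9 of case B meets C15, N12···H15 is down to 1.93 Å. Cl17 is the chlorine on C13, and H18 belongs to the methyl group on C11. At the saddle point, where C13 of case B meets C11, Cl17···H18 is down to 2.56 Å. What does the axis itself do? At the transition state N10-C14 of case B comes to 1.47 Å; it is 1.43 Å in the form it leaves and 1.43 Å in the form it reaches. At the saddle point the angle N10-C14-C15 of case B comes to 114°; it is 119° in the form it leaves and 119° in the form it reaches. What is the price here? The passage demands a 21.7 kcal/mol barrier for case B. End minus start of case B comes to 0.1 kcal/mol, and the two count as level.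

Now put the two side by side. Case A passes over a barrier 10.6 kcal/mol lower than that of case B. Read that gap with care. These are different molecules, so a gap in barrier need not come from the axis alone. Keep in mind, too, how far the search went. A single way over the top was computed for each molecule, and more may exist. One last note concerns the level of the energies. The potential imitates ωB97M-V with def2-TZVPD.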